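Trust nothing but the drawing, to begin with. On the left stands `C1CC1[C:2]#[N+:8][O-:6]`. Its C2 carries a cyclopropyl ring and is triply bonded to N8; N8 bears a formal plus charge and O6, bonded to N8, a formal minus charge. Beside it stands `C[C:4](c1c(F)c(F)c(F)c(F)c1F)=[O:5]`. Its C4 carries a methyl group and a benzene ring with five fluorine atoms, and C4 is double bonded to O5. The change as drawn is `C1CC1[C:2]#[N+:8][O-:6].C[C:4](c1c(F)c(F)c(F)c(F)c1F)=[O:5]>>C[C@@:4]1(c2c(F)c(F)c(F)c(F)c2F)[O:6][N:8]=[C:2](C2CC2)[O:5]1`.

The step drawn here, read from left to right, is a 1,3-dipolar cycloaddition of a nitrile oxide to a carbonyl group.

What does the drawing demand? Two bonds form, C2-O5 and O6-C4. O5-C4 drops to a single bond. C2-N8 is drawn triple on the left and double on the right, and O6-N8 is drawn single on both sides. On the right, `C[C@@:4]1(c2c(F)c(F)c(F)c(F)c2F)[O:6][N:8]=[C:2](C2CC2)[O:5]1` has a five-membered ring made of C4, O6, N8, C2 and O5, with no formal charges left, and C4 now bears the methyl group, the fluorinated benzene ring and two oxygen atoms. The cyclopropyl ring stays on C2. That much a drawing can tell; it gives connections and no heights, so the rest has to be asked of a calculation, which is a model and is taken here as one.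

For all that comes, energies are given in electronic energy at B3LYP-D3(BJ)/def2-SVP in the gas phase and a barrier is counted from the complex of the two partners, unless something else is named. In the same way, the bond orders are of Wiberg's kind, in the IAO basis.

How far apart are C2 and O5, and O6 and C4, at the near end of the stretch in which the bonds change? Once 1% of the stretch of the path in which the bonds change lies behind, the electronic energy at B3LYP-D3(BJ)/def2-SVP in the gas phase has come to 9.6 kcal/mol above the complex of the two partners; C2-O5 measures 2.39 Å (bond order 0.04), O6-C4 measures 2.45 Å (0.07).

That is one point only, and a sceptic wants the top of the climb located. Where does the transition state lie? The transition state is reached at 43% of the stretch of the path in which the bonds change.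

How high is it? The calculation gives a barrier that comes to 18.5 kcal/mol in electronic energy above the complex of the two partners at B3LYP-D3(BJ)/def2-SVP in the gas phase. Beside it stands a barrier that comes to 17.8 kcal/mol in electronic energy above the complex of the two partners at ωB97M-V/def2-TZVP//B3LYP-D3(BJ)/def2-SVP in the gas phase.

Is it an early transition state or a late one? Early or late is judged here by the bond orders: on average the two forming bonds have come 32% of their way at the transition state (early under 40%, late over 60%), which makes it early; the place on the way, in per cent of the stretch, is a second measure. Along the path the bonds change in one stage.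

One more check on the two forming bonds remains. How long are C2-O5 and O6-C4 at the next point to check? Once 76% of the stretch of the path in which the bonds change lies behind, the electronic energy at B3LYP-D3(BJ)/def2-SVP in the gas phase has come to 3.2 kcal/mol above the complex of the two partners; C2-O5 measures 1.55 Å (bond order 0.82), O6-C4 measures 1.81 Å (0.64).

Note that the path goes on beyond the point at 76% of that stretch: the energy there is still 21.9 kcal/mol above the minimum at the product end of the path. The whole step comes to a -18.7 kcal/mol reaction energy in electronic energy between the minima at the two ends of the path at B3LYP-D3(BJ)/def2-SVP in the gas phase. B3LYP-D3(BJ)/def2-SVP puts this step's reaction energy too high: on the same geometries ωB97M-V/def2-TZVP gives -29.4 kcal/mol.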